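How high is the barrier in this step, and what do the two new bonds look like at its transition state?

Start with what a forecaster had in hand: the structures, the bonds that change, the level, the medium and your question, and none of the numbers of the calculation. Here is the step as drawn: `O=c1o[cH:1][cH:6][cH:9][cH:4]1.CC(=O)N(C)[C:3](C)=[CH2:5]>>CC(=O)N(C)[C@@:3]1(C)[C@H:1]2OC(=O)[C@H:4]([CH:9]=[CH:6]2)[CH2:5]1`. The step drawn here, read from left to right, is a Diels-Alder reaction of a 2-pyrone with an alkene. Partner A is `O=c1[cH:4][cH:9][cH:6][cH:1]o1`, which bears C1, C4, C6 and C9, and partner B is `[CH2:5]=[C:3](C)N(C)C(C)=O`, which bears C3 and C5.

Take the drawing slowly. Partner A is a six-membered ring with one ring oxygen and a carbonyl carbon beside it. C1 is bonded to that ring oxygen and C4 to the carbonyl carbon, and C6 and C9 lie between them. In partner B, C3 carries a methyl group and the nitrogen, and C5 is a terminal methylene. The nitrogen in turn carries a methyl group and an acetyl group. Two bonds form, C4-C5 and C1-C3, and they tie the partners into one bicyclic product.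

The forecaster reasoned that the nitrogen on C3 would push density toward C5 despite the acetyl group. It reasoned, mistakenly, that C4 would accept charge through its conjugation with the carbonyl group and that C1 would be relatively rich in electrons beside the ring oxygen; in fact C1 is the electrophilic end of this diene and C4 the end richer in electrons. It thought a positive charge developing on C3 would find support from the nitrogen lone pair. The forecaster expected C4-C5 to be short at the transition state, and it expected C1-C3 to stay long. On the height of the barrier, the forecaster reasoned that withdrawal by the amide group would push the cost up somewhat. The forecaster judged that one bond fairly formed and the other barely begun would put the overall progress roughly midway, so it expected a central transition state.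

Now turn to the calculation, one question at a time, beginning with the two new bonds. The optimised transition state has C4-C5 measuring 2.11 Å at the transition state. The forecast of 2.05 Å for C4-C5 came out 0.06 Å too short, which counts as a hit. The other forming bond appears as C1-C3 measuring 2.23 Å. The forecast of 2.75 Å for C1-C3 came out 0.52 Å too long. By the product end of the path the same two bonds stand at C4-C5 measuring 1.56 Å at the product end of the path and C1-C3 measuring 1.57 Å.

The next question needs a measure of bonding: charges are IAO charges and bond orders are Wiberg bond orders in the IAO basis, at B3LYP-D3(BJ)/def2-SVP. How far have the two new bonds come? The transition state has C4-C5 with a bond order of 0.46 at the transition state and C1-C3 with a bond order of 0.37. C4-C5 has covered 48% of the way to its product bond order, and C1-C3 has covered 40% of the way to its product bond order. On average the two forming bonds stand at 44% of their change in bond order. The blind forecast that the transition state would be central holds: this is a central transition state. The path runs in one stage.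

The old bonds take part in the same step. In the drawn product C6 and C9 share a double bond, and C4-C9, C6-C1 and C5-C3 are single bonds. At the transition state the ring carries C9-C6 with a bond order of 1.51 at the transition state, C4-C9 with a bond order of 1.30 and C6-C1 with a bond order of 1.34. In partner B the calculation has C5-C3 with a bond order of 1.36.

Next come the frontier orbitals of the separate partners. The gap from the HOMO of partner A to the LUMO of partner B at B3LYP-D3(BJ)/def2-SVP, 6.6 eV, is larger than the gap from the HOMO of partner B to the LUMO of partner A at B3LYP-D3(BJ)/def2-SVP, 4.2 eV. On charge, partner B has given up 0.07 e of charge at the transition state, and partner A has taken up 0.07 e of charge at the transition state.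

Energies enter at this point. What follows is electronic energy at M06-2X/def2-TZVP on geometries from B3LYP-D3(BJ)/def2-SVP in the gas phase wherever nothing else is named, with each barrier counted from the complex of the two partners. Each partner pays for its new shape, and the electronic distortion energy of partner B at B3LYP-D3(BJ)/def2-SVP in the gas phase, 17.7 kcal/mol, is smaller than that of partner A, 24.9 kcal/mol. The 24.9 kcal/mol of electronic energy to distort partner A, the 17.7 kcal/mol of electronic energy to distort partner B and the electronic interaction energy of -25.6 kcal/mol between them add up to the barrier of 17.0 kcal/mol in electronic energy above the separated molecules at B3LYP-D3(BJ)/def2-SVP in the gas phase. Over the whole step the calculation arrives at a reaction energy in electronic energy between the minima at the two ends of the path at M06-2X/def2-TZVP//B3LYP-D3(BJ)/def2-SVP in the gas phase that comes to -11.3 kcal/mol. Now to the height you asked about: the step has a barrier of 31.4 kcal/mol in electronic energy above the complex of the two partners at M06-2X/def2-TZVP//B3LYP-D3(BJ)/def2-SVP in the gas phase. The blind forecast of 22.0 kcal/mol for the barrier in electronic energy above the complex of the two partners at M06-2X/def2-TZVP//B3LYP-D3(BJ)/def2-SVP in the gas phase came out 9.4 kcal/mol too low.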